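The forecaster saw the structures, the bonds that change, the level, the medium and what was asked. It saw no number of the calculation.

The step as drawn: `[C:7](=[CH:1]/c1nccs1)(/[O:2][CH2:6][CH:3]=[CH2:8])CSc1nnc(c(-c2ccccc2)n1)-c1ccccc1>>c1(nnc(SC[C:7]([C@H:1](c2nccs2)[CH2:8][CH:3]=[CH2:6])=[O:2])nc1-c1ccccc1)-c1ccccc1`. The change drawn is a Claisen shift of an allyl enol ether.

Reading the left side: O2 sits on C7 and carries the allyl chain C6, C3, C8. C7 is double-bonded to C1, and C1 bears the thiazole ring. C7 also bears a methylene group with the sulfur on it. C8-C1 forms and C6-O2 breaks. C7-C1 falls to a single bond and O2-C7 turns into a double bond. C3-C6 turns into a double bond and C8-C3 becomes single. In the product O2 is a carbonyl oxygen on C7, and C1 holds the thiazole ring and C8.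

The forecaster reasoned that the thiazole ring would stabilise the reactant somewhat by conjugation with the enol ether double bond. It expected the same ring to stabilise the charge and radical character developing at C1 in the transition state. The forecaster thought the groups on C1 and C7 should help weaken the carbon-oxygen bond. Forming the new bond at substituted C1 should add a small cost, but the stabilisation should outweigh it. The forecaster concluded that the barrier would lie somewhat under that of the unsubstituted parent. It expected C6-O2 to stretch slightly beyond the parent's value because the thiazole ring should stabilise dissociative character. The forecaster expected C8-C1 to remain the longer of the two, since the substituted carbon should hold back bond formation a little.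

Now the calculation. Both geometries and energies were obtained with a neural network potential named OrbMol v2. The scale is gas-phase electronic energy, from the starting minimum.

The calculation gives the step a 26.6 kcal/mol barrier. The blind forecast of 26.0 kcal/mol for the barrier turned out 0.6 kcal/mol too low. The step as a whole comes out with a -19.6 kcal/mol reaction energy, between the two end minima. The path started from a single initial conformer.

Next, the saddle point itself. Wiberg bond orders come from GFN2-xTB. For the two bonds drawn as forming and breaking, the saddle point has C8-C1 with a bond order of 0.28 in the transition structure and C6-O2 with a bond order of 0.40. In the enol part, the computed structure has C7-C1 with a bond order of 1.38 and O2-C7 with a bond order of 1.42. In the allyl part, it has C3-C6 with a bond order of 1.39 and C8-C3 with a bond order of 1.55.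

Now the carbon-oxygen bond in ångströms. The reactant has a C6-O2 distance of 1.44 Å at the path's reactant end, and the saddle point has a C6-O2 separation of 1.94 Å in the transition structure. The forecast of 2.00 Å for C6-O2 proved 0.06 Å too long.

For the new carbon-carbon bond, the product has C8-C1 of length 1.55 Å at the end of the path, and the saddle point has C8-C1 measuring 2.30 Å in the transition state. The forecast of 2.40 Å for C8-C1 lay 0.10 Å too long. The potential approximates ωB97M-V/def2-TZVPD. The energy of the saddle point was lowered by three tenths of a kcal/mol, a correction fitted to DFT on related steps.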